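Start with the groups in `C[C@:2]1([C:6](=O)c2ccccc2F)[CH:3]=[CH:7][CH:9]=[CH:4]1>>C[C:2]1=[CH:4][CH:9]=[CH:7][C@@H:3]1[C:6](=O)c1ccccc1F`. C2 is the one saturated ring carbon of the reactant, and it bears a methyl group and an acyl group as well as its two ring neighbours, C3 and C4. C2 is quaternary: four carbon neighbours, no hydrogen. The acyl group is a ketone: its carbonyl carbon, C6, is bonded to C2, to its oxygen, and to a phenyl ring with fluorine in the ortho position. C3 and C4 each bear one hydrogen and stand at the outer ends of the diene: C3 is double-bonded to C7, C4 is double-bonded to C9, and C7 and C9, with one hydrogen each, are joined by a single bond.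

As drawn, from left to right, this step is a [1,5]-sigmatropic shift of an acyl group around a cyclopentadiene ring.

The acyl group is what changes its point of attachment. C6-C2 breaks. C6-C3 forms. The ring bond between C2 and C3 is single on both sides of the arrow. C2-C4 rises to a double bond, and C7-C9 rises to a double bond. C3-C7 drops to a single bond, and C9-C4 drops to a single bond. The methyl group keeps its place on C2, and C3, C4, C7 and C9 each keep their hydrogen. The carbonyl oxygen, the aryl ring and its fluorine take no part in the bond changes as drawn. The product is again a cyclopentadiene, now with its saturated carbon at C3, which bears the acyl group and one hydrogen, while C2 is a double-bonded ring carbon bearing the methyl group.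

Counted from the reactant at its lowest located minimum: electronic energies, gas phase, geometries from B3LYP-D3(BJ)/def2-SVP throughout. +0.1 kcal/mol: by so much this step's barrier moves from B3LYP/def2-SVP, 17.8 kcal/mol, to B3LYP-D3(BJ)/def2-SVP, 17.9 kcal/mol. That move has a median of +0.4 kcal/mol in its class (136 steps computed alike) and runs from -0.3 kcal/mol to +1.2 kcal/mol in eight of ten: this step lies inside that span. The class's median move, +0.4 kcal/mol, is small: what counts on a next step of this class computed alike is the allowance: the barrier at B3LYP/def2-SVP with the median added came within 0.8 kcal/mol of the barrier at B3LYP-D3(BJ)/def2-SVP in eight of ten or more of these steps. This step's own sum, 18.2 kcal/mol, misses its barrier at B3LYP-D3(BJ)/def2-SVP by 0.3 kcal/mol: within the allowance; without the median added the miss is 0.1 kcal/mol; this step is one of the 136 steps counted.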